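Which bonds have to be made and broken, named by their atom labels? Look at the reaction `CCC[CH2:9][CH2:3][Se@:5](C)=[O:4]>>CCC[CH:9]=[CH2:3].C[Se:5][OH:4]`. The step drawn here, read from left to right, is a selenoxide syn elimination. You make one bond, H9-O4, and you break two, H9-C9 and C3-Se5. H9 passes from C9 to O4. What is the reactant? Se5 is a stereocentre that carries a methyl group, O4 and C3, the end carbon of a straight pentyl chain. And what sits at the reacting carbons? C3 bears two hydrogens and is joined to C9; C9 bears two hydrogens, H9 among them, and a propyl group. C9-C3 rises to a double bond, and you have the alkene `[CH2:3]=[CH:9]CCC`. The selenium-oxygen bond, drawn double in the reactant, is single in `C[Se:5][OH:4]`, where Se5 bears a methyl group and O4 bears the former H9. No structure was relaxed in a solvent model: each such model acts on the gas-phase geometries as they are; one level serves throughout, B3LYP-D3(BJ)/def2-SVP, and the energies are electronic; the zero of every barrier is the reactant at its lowest located minimum. For this step a barrier of 19.6 kcal/mol in the gas phase stands beside one of 21.1 kcal/mol in a conductor-like polarizable continuum model of toluene; that makes a shift of +1.5 kcal/mol. With 134 steps of this class counted, the median of the shifts is +1.1 kcal/mol, and +0.4 kcal/mol to +1.5 kcal/mol is the span of eight in ten; this step belongs to those counted and lies at the upper edge of that span. Turning to a further step of this class, add 1.1 kcal/mol to its barrier in the gas phase to estimate the one in the conductor-like model of toluene; the margin on that is 0.7 kcal/mol, the farthest that the span runs from its median; that margin is on the change of medium alone; at 0.7 kcal/mol the margin is over half of the median's 1.1 kcal/mol: the rule says which way the barrier shifts rather than how far. Worked through for this step, 19.6 kcal/mol plus 1.1 kcal/mol equals 20.7 kcal/mol; in the conductor-like model of toluene the calculation finds 21.1 kcal/mol, and that leaves 0.4 kcal/mol, inside the margin; had nothing been added, 1.5 kcal/mol would lie between the two.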